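Reacting atoms and what hangs on them, straight from the drawing: a methyl ester group and a formyl group sit on the two alkene carbons of `COC(=O)[C:7]1=[C:8](C=O)[CH2:6][C:5](=[O:1])[CH2:2]1>>COC(=O)[C:7]([C:8](C=O)=[CH2:6])=[CH2:2].[C-:5]#[O+:1]`. As drawn, from left to right, this step is a cheletropic loss of carbon monoxide from a cyclic ketone to a diene.

Now atom by atom. The reactant `COC(=O)[C:7]1=[C:8](C=O)[CH2:6][C:5](=[O:1])[CH2:2]1` is a five-membered carbocyclic ketone. Walking round the ring: C5 carries the carbonyl oxygen O1, C6 and C2 are the methylene carbons on either side of it, and C8 and C7 are joined by the ring's double bond. The formyl group sits on C8, the ring neighbour of C6. The methyl ester group sits on C7, the ring neighbour of C2. Each methylene carbon therefore has one of these two groups one atom along from it, and the difference between the groups is what separates the C6 side of the ring from the C2 side. C5 bears nothing beyond O1 and its two ring neighbours.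

Two bonds break, C6-C5 and C2-C5, and both are bonds to the carbonyl carbon. C5 leaves the ring with O1 still attached, and the pair departs as carbon monoxide, `[C-:5]#[O+:1]`, drawn with a formal minus on carbon and a formal plus on oxygen. The C5-O1 bond, drawn double in the ketone, is drawn triple there.

No new bond forms between atoms that were apart. What remains of the ring opens to a chain of four carbons, the diene `[CH2:6]=[C:8](C=O)[C:7](=[CH2:2])C(=O)OC`: C6-C8 rises to a double bond, C7-C2 rises to a double bond, and C8-C7 drops to a single bond. The chain runs C6, C8, C7, C2, with the two methylene carbons as its ends. The formyl and ester groups stay on C8 and C7, which are now the two inner carbons of the diene. No bond inside either group changes as drawn, and no bond to hydrogen does either: C6 and C2 each keep their two hydrogens. One molecule goes in and two come out.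

Counted from the minimum at the reactant end of the path, the energies are electronic, at B3LYP-D3(BJ)/def2-SVP in the gas phase; how far a bond has come is measured by the share made of its change in Wiberg bond order from end to end of the path. The barrier comes to 53.8 kcal/mol, the reaction energy to +31.5 kcal/mol. The saddle point in numbers: C6-C5 2.12 Å (bond order 0.39) and C2-C5 2.19 Å (bond order 0.35). At the saddle point the two breaking bonds have come 61% of their way on the mean; its class, 333 steps computed alike, has a median of 58%, with eight of ten from 56% to 60%: this step lies at the upper edge of that span, within a point of its end. Of these steps the half with a reaction energy of +28.4 kcal/mol or under has its saddle points at a median of 57%, the other half at 58%: within a point of each other: in this class the two halves do not part; this step is of the more uphill half. Three classes computed alike, in the order of their median reaction energies, each with that median and with the median of how far the bonds have come at its saddle points: a 1,3-dipolar cycloaddition of a nitrile sulfide to an alkyne, 205 steps: -75.4 kcal/mol, 18%; a [2+2] cycloaddition of two ketenes to a cyclobutane-1,3-dione, 68 steps: -27.8 kcal/mol, 39%; this step's class, 333 steps: +28.4 kcal/mol, 58%. In this step's class the bonds have come within 2 points of the class's median in eight of ten or more of the steps: so much to allow for on a next step of the class. This step's reaction energy is better taken from ωB97M-V/def2-TZVP, which on the same geometries gives +25.9 kcal/mol. At ωB97M-V/def2-TZVP the median reaction energy for this step's class would be about +24 kcal/mol in place of +28.4 kcal/mol. At ωB97M-V/def2-TZVP the median reaction energy for the 1,3-dipolar cycloaddition of a nitrile sulfide to an alkyne would be about -83 kcal/mol in place of -75.4 kcal/mol.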